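Let us start with what sits on the reacting atoms of `Cl[C:2]1=[CH:7]CC[CH:9]=[CH:8]1.CC[C:4]#[C:6]C(=O)C(F)(F)F>>CC[C:4]1=[C:6](C(=O)C(F)(F)F)[C@H:9]2CC[C@@H:7]1[C:2](Cl)=[CH:8]2`. The chlorine compound is a six-membered ring. Chlorine stands on C2, which is double-bonded to C7, and C2 also joins C8, which is double-bonded to C9. C7 and C9 each carry one hydrogen, and two ring methylene groups link them. On the alkyne, C4 bears an ethyl group and C6 bears a trifluoroacetyl group. From the drawing, C7-C4 and C9-C6 form as new bonds, C2-C8 rises to a double bond, C7-C2 and C8-C9 drop to single bonds, and C4-C6 drops to a double bond. The reacting atoms make a ring of six atoms at the transition state.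

As drawn, from left to right, this step is a Diels-Alder reaction with an alkyne as the dienophile. Turning an acyl group about its bond to the alkyne carbon can give more than one saddle point, and this record holds one, so its barrier is not shown to be the lowest; a check of eight reactions of amide, aldehyde, trifluoromethyl ketone and diester alkynes (b3lyp-d3bj with def2-svp, up to five starts each) found two to four, the two lowest about the same in height on six, close on two.

Before any number, what would one expect from these structures? The forecaster reasoned that the ring would hold the diene in the shape the addition needs and would ask no conformational price. It reasoned that the strong acceptor on C6 would lower the barrier somewhat. It expected the ethyl group on C4 to raise the barrier somewhat. For the reaction energy, the forecaster reasoned that two sigma bonds replacing two pi bonds would release a great deal of energy. It expected the bridged bicyclic product to give part of that back.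

Now we want the height of the saddle point, and we fix our terms: what follows is electronic energy at ωB97M-V/def2-TZVP on geometries from B3LYP-D3(BJ)/def2-SVP in the gas phase, with each barrier counted from the separated molecules, wherever nothing else is named. The calculation gives a 14.8 kcal/mol barrier at ωB97M-V/def2-TZVP//B3LYP-D3(BJ)/def2-SVP in the gas phase, in electronic energy, above the separated molecules. The blind forecast of 21.0 kcal/mol for the barrier in electronic energy above the separated molecules at ωB97M-V/def2-TZVP//B3LYP-D3(BJ)/def2-SVP in the gas phase lies 6.2 kcal/mol over the calculated value.

But where do we start counting? The two partners also form a complex at the reactant end of the path, and that minimum is a starting point of its own. From there we count a 22.6 kcal/mol barrier at ωB97M-V/def2-TZVP//B3LYP-D3(BJ)/def2-SVP in the gas phase, in electronic energy, above the complex of the two partners. We can also read the gap between the two zeros with the method that produced the geometries. Counted from the complex of the two partners the barrier in electronic energy at B3LYP-D3(BJ)/def2-SVP in the gas phase is 11.9 kcal/mol higher than counted from the separated molecules. Keep basis-set superposition in mind: with a double-zeta basis, partners that sit close use each other's basis functions, so the complex and the saddle point both come out a few kcal/mol too low relative to the separated molecules.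

Now we keep the structures fixed and change only the method. One set of structures, the saddle point and the minima on both sides as optimised at B3LYP-D3(BJ)/def2-SVP, gives a barrier in electronic energy above the separated molecules in the gas phase of 5.1 kcal/mol at B3LYP-D3(BJ)/def2-SVP, 14.4 kcal/mol at M06-2X/def2-TZVP, 4.1 kcal/mol at PBE0-D3(BJ)/def2-SVP, 15.4 kcal/mol at ωB97X-D/def2-TZVP and 14.8 kcal/mol at ωB97M-V/def2-TZVP. Taking the method of the geometries as our reference, from B3LYP-D3(BJ)/def2-SVP to M06-2X/def2-TZVP//B3LYP-D3(BJ)/def2-SVP the barrier, counted from the separated molecules, rises by 9.3 kcal/mol; both barriers are in electronic energy in the gas phase. From B3LYP-D3(BJ)/def2-SVP to ωB97X-D/def2-TZVP//B3LYP-D3(BJ)/def2-SVP the barrier, counted from the separated molecules, rises by 10.3 kcal/mol; both barriers are in electronic energy in the gas phase. From B3LYP-D3(BJ)/def2-SVP to PBE0-D3(BJ)/def2-SVP//B3LYP-D3(BJ)/def2-SVP the barrier, counted from the separated molecules, moves by 1.0 kcal/mol: the two values count as about the same; both barriers are in electronic energy in the gas phase.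

What about the surrounding medium? Going from the gas phase to a conductor-like polarizable continuum model of acetonitrile at B3LYP-D3(BJ)/def2-SVP, in electronic energy, moves the barrier, counted from the separated molecules, by 0.8 kcal/mol: the two values count as about the same; going from the gas phase to the SMD (solvation model based on density) continuum model of acetonitrile at B3LYP-D3(BJ)/def2-SVP, in electronic energy, moves the barrier, counted from the separated molecules, by 0.3 kcal/mol: the two values count as about the same. For toluene, going from the gas phase to a conductor-like polarizable continuum model of toluene at B3LYP-D3(BJ)/def2-SVP, in electronic energy, moves the barrier, counted from the separated molecules, by 0.3 kcal/mol: the two values count as about the same; going from the gas phase to the SMD (solvation model based on density) continuum model of toluene at B3LYP-D3(BJ)/def2-SVP, in electronic energy, raises the barrier, counted from the separated molecules, by 1.5 kcal/mol.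

Where does the step lead? The path ends with a -47.9 kcal/mol reaction energy at ωB97M-V/def2-TZVP//B3LYP-D3(BJ)/def2-SVP in the gas phase, in electronic energy, between the minima at the two ends of the path. We also read a -45.6 kcal/mol reaction energy at B3LYP-D3(BJ)/def2-SVP in the gas phase, in electronic energy, between the minima at the two ends of the path. The two sides show a -55.7 kcal/mol reaction energy at ωB97M-V/def2-TZVP//B3LYP-D3(BJ)/def2-SVP in the gas phase, in electronic energy, between the separate, relaxed molecules of the two sides. The blind forecast of -39.0 kcal/mol for the reaction energy in electronic energy between the separate, relaxed molecules of the two sides at ωB97M-V/def2-TZVP//B3LYP-D3(BJ)/def2-SVP in the gas phase lies 16.7 kcal/mol over the calculated value.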